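Before trusting any number, ask what the drawing itself vouches for: `C[C:5](=[CH2:4])[O:3][CH2:2][C:9]#[C:7]c1ccco1>>C[C:5]([CH2:4][C:7](c1ccco1)=[C:9]=[CH2:2])=[O:3]`. On the left, C5 carries a methyl group, a double bond to the methylene end C4, and O3. O3 is joined to the methylene C2, C2 to the alkyne carbon C9, and the other alkyne carbon C7 bears the furan ring. On the right, C4-C7 is a new bond and O3-C2 is lost. C5-O3 rises to a double bond, C4-C5 drops to a single bond, and C2-C9 rises to a double bond. C9-C7 is drawn triple on the left and double on the right.

As drawn, from left to right, this step is a propargyl Claisen-type [3,3]-sigmatropic rearrangement to an allene.

How high should the barrier be? The forecaster reasoned that the reactant must bend the alkyne out of linearity to bring C4 near C7. The forecaster judged that this would make the step harder than its purely olefinic analogue. The furan ring on C7 was thought to lower the barrier somewhat by delocalising partial radical or anionic character at C7. And what should the step release? The forecaster argued that trading a carbon-oxygen single bond and a carbon-carbon pi bond for a carbon-carbon single bond and a carbonyl pi bond should pay. It expected the cumulated allene to eat part of that gain, and it expected allene conjugation to make up only part of the lost alkyne conjugation.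

Any figure needs its terms fixed first: energies are given in electronic energy at ωB97M-V/def2-TZVP//B3LYP-D3(BJ)/def2-SVP in the gas phase and a barrier is counted from the reactant at its lowest located minimum, unless something else is named. The reacting atoms form a ring of six atoms at the transition state. What does climbing to that point cost? The calculation arrives at a barrier that comes to 31.5 kcal/mol in electronic energy above the reactant at its lowest located minimum at ωB97M-V/def2-TZVP//B3LYP-D3(BJ)/def2-SVP in the gas phase. The blind forecast of 30.0 kcal/mol for the barrier in electronic energy above the reactant at its lowest located minimum at ωB97M-V/def2-TZVP//B3LYP-D3(BJ)/def2-SVP in the gas phase was 1.5 kcal/mol too low, which counts as a hit.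

Is the bare electronic figure the one to quote? With zero-point energy comes a barrier that comes to 29.8 kcal/mol in electronic energy with zero-point energy above the reactant at its lowest located minimum at ωB97M-V/def2-TZVP//B3LYP-D3(BJ)/def2-SVP in the gas phase. Enthalpy brings a barrier that comes to 29.5 kcal/mol in enthalpy above the reactant at its lowest located minimum at ωB97M-V/def2-TZVP//B3LYP-D3(BJ)/def2-SVP in the gas phase. Free energy in its harmonic form yields a barrier that comes to 30.8 kcal/mol in free energy (harmonic, 1 atm) above the reactant at its lowest located minimum at ωB97M-V/def2-TZVP//B3LYP-D3(BJ)/def2-SVP in the gas phase. Treating the low modes after Grimme yields a barrier that comes to 30.3 kcal/mol in free energy (low modes after Grimme, 1 atm) above the reactant at its lowest located minimum at ωB97M-V/def2-TZVP//B3LYP-D3(BJ)/def2-SVP in the gas phase.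

One convention still needs checking. The standard state says at which fixed pressure or concentration each species is counted, and for a dissolved species the convention is a fixed concentration. On that footing the harmonic treatment comes to a barrier that comes to 30.8 kcal/mol in free energy (harmonic, 1 M) above the reactant at its lowest located minimum at ωB97M-V/def2-TZVP//B3LYP-D3(BJ)/def2-SVP in the gas phase. The treatment after Grimme comes to a barrier that comes to 30.3 kcal/mol in free energy (low modes after Grimme, 1 M) above the reactant at its lowest located minimum at ωB97M-V/def2-TZVP//B3LYP-D3(BJ)/def2-SVP in the gas phase.

From where is all this counted? Every figure so far starts from the zero named at the outset. The minimum at the reactant end of the path is a starting point of its own, and from it the calculation reaches a barrier that comes to 28.3 kcal/mol in electronic energy above the minimum at the reactant end of the path at ωB97M-V/def2-TZVP//B3LYP-D3(BJ)/def2-SVP in the gas phase.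

Where does the step lead? The path ends in a -26.5 kcal/mol reaction energy in electronic energy between the minima at the two ends of the path at ωB97M-V/def2-TZVP//B3LYP-D3(BJ)/def2-SVP in the gas phase. Its two ends also show a -27.4 kcal/mol reaction energy in electronic energy between the minima at the two ends of the path at B3LYP-D3(BJ)/def2-SVP in the gas phase. The two species yield a -25.2 kcal/mol reaction energy in electronic energy between the reactant and the product, each at its lowest located minimum at ωB97M-V/def2-TZVP//B3LYP-D3(BJ)/def2-SVP in the gas phase. The blind forecast of -15.0 kcal/mol for the reaction energy in electronic energy between the reactant and the product, each at its lowest located minimum at ωB97M-V/def2-TZVP//B3LYP-D3(BJ)/def2-SVP in the gas phase was 10.2 kcal/mol too high.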